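Straight from the drawing, the groups at the reacting atoms of `COC(OC)[CH2:5][C:7](C)(C)[Se@@:2](C)=[O:3]>>COC(OC)[CH:5]=[C:7](C)C.C[Se:2][OH:3]` are these. C5 is a methylene carbon: it carries H5, a second hydrogen and a dimethoxymethyl group. Its neighbour C7 has no hydrogen and carries two methyl groups and Se2. Se2 in turn carries a methyl group and O3, joined by a drawn double bond, and the drawing fixes the configuration at selenium. O3 bears no hydrogen on the left of the arrow. Everything that reacts belongs to this one molecule, with no partner beside it.

As drawn, from left to right, this step is a selenoxide syn elimination.

Three drawn bonds are made or broken between the named atoms. H5-C5 breaks and H5-O3 forms, which hands H5 from carbon to oxygen. In the same step C7-Se2 breaks, and the one molecule on the left becomes two on the right. C5-C7 rises to a double bond in `COC([CH:5]=[C:7](C)C)OC`, and C5 now bears one hydrogen. The other product, `C[Se:2][OH:3]`, has O3 bearing the former H5 and joined to Se2 by a single bond.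

In the steps of this class one molecule passes through the saddle point; either barrier is a height above the reactant at its lowest located minimum; energies, harmonic frequencies and geometries are from B3LYP-D3(BJ)/def2-SVP, the gas ideal, 1 atm, 298.15 K. From electronic to Gibbs free energy a barrier adds three changes: zero-point energy, thermal enthalpy, and entropy times minus the temperature. -4.2 kcal/mol: that is the correction of this step, whose barrier is 18.6 kcal/mol in electronic energy and 14.4 kcal/mol in free energy. Taken alone the entropy term amounts to -0.7 kcal/mol; with one molecule, translation is kept and rotation nearly so, and what changes is vibration. The corrections of 158 counted steps of the class have a median of -3.6 kcal/mol; four fifths lie from -4.4 kcal/mol to -2.9 kcal/mol; the step told here lies inside that range. The electronic barrier of a further step, lowered by 3.6 kcal/mol, estimates the barrier in free energy; the margin, 0.8 kcal/mol, was enough for at least four in five counted steps. Here: 18.6 kcal/mol less 3.6 kcal/mol leaves 15.0 kcal/mol, against 14.4 kcal/mol computed: 0.6 kcal/mol apart, inside the margin.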